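`CC/[CH:9]=[CH:7]/[CH:3]=[O:5].CCO[CH:8]=[CH2:4]`

One partner carries an aldehyde group: C3 is double-bonded to O5, and C3 is joined to C7, which is double-bonded to C9, the carbon that bears an ethyl group. The other partner has a double bond between C4, a methylene end, and C8, the carbon that bears an ethoxy group. The reaction as drawn is `CC/[CH:9]=[CH:7]/[CH:3]=[O:5].CCO[CH:8]=[CH2:4]>>CCO[C@@H:8]1[O:5][CH:3]=[CH:7][C@@H:9](CC)[CH2:4]1`. The step drawn here, read from left to right, is a hetero-Diels-Alder reaction of a heterodiene with an alkene. Two bonds form, C9-C4 and O5-C8. The chain of C9, C7, C3 and O5 supplies four atoms of the new six-membered ring, and C4 and C8 supply the other two. C7-C3 rises to a double bond, while C9-C7, C3-O5 and C4-C8 each drop to a single bond. In the drawn product, C8 bears both the ethoxy group and O5, and C9 keeps its ethyl group.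

The forecaster reasoned that the carbonyl oxygen would pull density out of the chain of four atoms and that the ethoxy oxygen would donate into its own double bond. It inferred that C4 would attack C9 and that O5 would close onto C8. The forecaster expected the ethoxy group to stabilize positive charge at C8. It concluded that C9-C4 would change before O5-C8. The forecaster thought the ring would close in one continuous motion through a single saddle, with no intermediate. It judged that the transition state would be central. The forecaster guessed a figure for the barrier above the complex of the two partners.

Unless the sentence names something else, read every energy as electronic energy at B3LYP-D3(BJ)/def2-SVP in the gas phase and every barrier as measured from the complex of the two partners. The bond orders are of Wiberg's kind, in the IAO basis and the charges are IAO charges. Take the two new bonds, C9-C4 and O5-C8: at 3% of the stretch of the path in which the bonds change, the electronic energy at B3LYP-D3(BJ)/def2-SVP in the gas phase is 7.9 kcal/mol above the complex of the two partners, with C9-C4 at 2.60 Å (bond order 0.08), O5-C8 at 2.65 Å (0.03).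

Where does the transition state lie? The transition state is reached at 41% of the stretch of the path in which the bonds change. What do C9-C4 and O5-C8 look like there? At 41% of the stretch of the path in which the bonds change, the electronic energy at B3LYP-D3(BJ)/def2-SVP in the gas phase is 17.6 kcal/mol above the complex of the two partners, with C9-C4 at 2.00 Å (bond order 0.50), O5-C8 at 2.33 Å (0.19). At the transition state, O5-C8 is less advanced than C9-C4. The blind forecast that the transition state would be central does not hold: at the transition state the two forming bonds stand, on average, at 35% of their change in bond order; under 40% counts as early and over 60% as late, so it is early; the per cent of the stretch measures something else, the place on the way.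

Do the two new bonds change together or one after the other? C9-C4 is half changed at 41% of the stretch of the path in which the bonds change, and O5-C8 is half changed at 67% of that stretch. The blind forecast that C9-C4 would change before O5-C8 along the path holds: along the path C9-C4 changes before O5-C8. Concerning the profile as a whole, the forecast that the path would run in one stage holds: the path has a single stage.

How high is the climb? The calculation gives a barrier that comes to 21.8 kcal/mol above the complex of the two partners, in electronic energy at ωB97M-V/def2-TZVP//B3LYP-D3(BJ)/def2-SVP in the gas phase, beside a barrier that comes to 17.6 kcal/mol above the complex of the two partners, in electronic energy at B3LYP-D3(BJ)/def2-SVP in the gas phase. On the height of the climb, the blind forecast of 17.0 kcal/mol for the barrier in electronic energy above the complex of the two partners at B3LYP-D3(BJ)/def2-SVP in the gas phase was 0.6 kcal/mol too low, which counts as a hit.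

Now C9-C4 and O5-C8 once more: at 98% of the stretch of the path in which the bonds change, the electronic energy at B3LYP-D3(BJ)/def2-SVP in the gas phase is 14.7 kcal/mol below the complex of the two partners, with C9-C4 at 1.54 Å (bond order 0.98), O5-C8 at 1.56 Å (0.82). At 98% of that stretch the path is not yet at its end: the energy there lies 11.7 kcal/mol above the minimum at the product end of the path. The step shows a reaction energy of -26.4 kcal/mol between the minima at the two ends of the path, in electronic energy at B3LYP-D3(BJ)/def2-SVP in the gas phase.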